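How does the sulfur of this sulfide pick up a methyl group from the bromide, and how hard is the climb?

Good question, and we can reason it through from the structures, so let us start at the reactant end of the path, where every bond is still as drawn. Write the reaction out with the reacting atoms labelled: `C[S:2]Cc1cccc(F)c1.[CH3:3][Br:8]>>C[S@@+:2](Cc1cccc(F)c1)[CH3:3].[Br-:8]`. The step drawn here, read from left to right, is a bimolecular alkylation of a sulfide by an alkyl halide to a sulfonium salt.

Read the left side slowly. S2 is a neutral sulfur atom carrying two carbon groups: a methyl group and a methylene group that leads to a benzene ring with a fluorine atom in the meta position. The second molecule is small: C3 carries three hydrogens and Br8. Now read the right side. S2 carries three carbon groups and a formal positive charge, and Br8 stands alone with a formal negative charge. Comparing the two sides, one bond forms and one breaks: S2-C3 is the new bond, and C3-Br8 is lost. The ring, the fluorine atom and the methylene group keep their connections.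

The drawing leaves three things open: where the transition state lies on the way, how far the bond changes have come there, and how high it stands. To answer them we need two conventions. Energies are given in electronic energy at B3LYP-D3(BJ)/ma-def2-SVP (with p functions on hydrogen) in a conductor-like polarizable continuum model of acetonitrile, unless something else is named, and a barrier is counted from the complex of the two partners; the geometries were optimised in that medium too. Likewise, bond orders are Wiberg bond orders in the IAO basis. Along the path the bonds change in one stage.

Now let us walk along the path. Where does the transition state lie? The transition state lies at 47% of the stretch of the path in which the bonds change. How far have the bond changes come at that point? Judged by how far the bond changes have come at the transition state, 45% on average (under 40% early, over 60% late), the transition state is central; the per cent of the stretch says where it lies on the way, which is another measure. And how high does it stand? The climb comes out as a 12.9 kcal/mol barrier in electronic energy above the complex of the two partners at B3LYP-D3(BJ)/ma-def2-SVP (with p functions on hydrogen) in a conductor-like polarizable continuum model of acetonitrile. Beside it stands an 18.5 kcal/mol barrier in electronic energy above the complex of the two partners at ωB97M-V/def2-TZVP//B3LYP-D3(BJ)/ma-def2-SVP (with p functions on hydrogen) in a conductor-like polarizable continuum model of acetonitrile.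

What do the two bonds at C3 look like around the top of the path? 51% into the stretch of the path in which the bonds change, the electronic energy at B3LYP-D3(BJ)/ma-def2-SVP (with p functions on hydrogen) in a conductor-like polarizable continuum model of acetonitrile stands at 12.8 kcal/mol above the complex of the two partners; S2-C3 is 2.39 Å long (bond order 0.47), C3-Br8 is 2.50 Å long (0.44).

Further along the stretch, what do S2-C3 and C3-Br8 look like? 95% into that stretch the energy stands at -2.8 kcal/mol; S2-C3 is 1.92 Å long (bond order 0.91), C3-Br8 is 2.91 Å long (0.07).

Note that at 95% of that stretch the path is not yet at its end: the energy there lies 9.3 kcal/mol above the minimum at the product end of the path. The calculation gives a -12.1 kcal/mol reaction energy in electronic energy between the minima at the two ends of the path at B3LYP-D3(BJ)/ma-def2-SVP (with p functions on hydrogen) in a conductor-like polarizable continuum model of acetonitrile.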